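A forecaster working blind had the structures, the bonds that change, the level and the medium in front of it, and no number of the calculation. Drawn with labels, the reaction is `N#CC[C:3]#[N+:8][S-:5].CO/[CH:1]=[CH:6]/C=O>>CO[C@@H:1]1[S:5][N:8]=[C:3](CC#N)[C@H:6]1C=O`. The step drawn here, read from left to right, is a 1,3-dipolar cycloaddition of a nitrile sulfide to an alkene. Partner A is `N#CC[C:3]#[N+:8][S-:5]`, which bears C3, S5 and N8, and partner B is `CO/[CH:1]=[CH:6]/C=O`, which bears C1 and C6. C1 bears the methoxy group, C6 bears the formyl group and C3 bears the cyanomethyl group. Two bonds form, C3-C6 and S5-C1, and C6-C1 drops to a single bond. C3-N8 is drawn triple in partner A and double in the product. The drawn product holds a five-membered ring.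

The forecaster reasoned that the methoxy group would donate into C1. It reasoned that the formyl group would withdraw from C6. C1 should then be the electrophilic end of the alkene and C6 the nucleophilic end. In the dipole the forecaster expected sulfur to be the nucleophilic end and C3 the electrophilic end. The forecaster judged that pairing S5 with C1 and C3 with C6 would join each nucleophilic end to an electrophilic end. It also thought the methoxy group would slightly deactivate the alkene as an electron-poor partner. From these two influences the forecaster inferred a value for the barrier. For the lengths the forecaster assumed that carbon-sulfur bonds would be intrinsically long. Soft polarizable sulfur should keep S5-C1 considerably longer than C3-C6 at the saddle point. The forecaster expected an early transition state because the reaction should be strongly exothermic.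

What follows is electronic energy at ωB97M-V/def2-TZVP on geometries from B3LYP-D3(BJ)/def2-SVP in the gas phase wherever nothing else is named, with each barrier counted from the separated molecules. The calculation locates a path on which the path has a single stage, and its saddle point has a single imaginary frequency of 350i cm-1. The transition state on this path has the formyl group s-trans to the reacting C6-C1 double bond. The overall change carries a reaction energy in electronic energy between the separate, relaxed molecules of the two sides at ωB97M-V/def2-TZVP//B3LYP-D3(BJ)/def2-SVP in the gas phase that comes to -49.6 kcal/mol. Reaching the saddle point costs a barrier of 2.6 kcal/mol in electronic energy above the separated molecules at ωB97M-V/def2-TZVP//B3LYP-D3(BJ)/def2-SVP in the gas phase. The blind forecast of 13.0 kcal/mol for the barrier in electronic energy above the separated molecules at ωB97M-V/def2-TZVP//B3LYP-D3(BJ)/def2-SVP in the gas phase lies 10.4 kcal/mol over the calculated value.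

The geometry comes next. The optimised structure has C3-C6 measuring 2.16 Å at the transition state, and the forecast of 2.25 Å for C3-C6 is 0.09 Å longer than the calculated value and counts as a hit. On the sulfur side the structure has S5-C1 measuring 2.81 Å, and the forecast of 2.55 Å for S5-C1 is 0.26 Å shorter than the calculated value. The path ends with C3-C6 measuring 1.52 Å at the product end of the path and S5-C1 measuring 1.88 Å.

Each partner must deform on the way to the saddle point. The electronic distortion energy of partner B at B3LYP-D3(BJ)/def2-SVP in the gas phase, 8.2 kcal/mol, is smaller than that of partner A, 15.6 kcal/mol. Set against this stands an electronic interaction energy of -26.0 kcal/mol between the two distorted partners at the transition state at B3LYP-D3(BJ)/def2-SVP in the gas phase. For the frontier orbitals, the gap from the HOMO of partner A to the LUMO of partner B at B3LYP-D3(BJ)/def2-SVP, 5.0 eV, is smaller than the gap from the HOMO of partner B to the LUMO of partner A at B3LYP-D3(BJ)/def2-SVP, 5.5 eV. Bond orders are Wiberg bond orders in the IAO basis and charges are IAO charges, at B3LYP-D3(BJ)/def2-SVP. Partner A has taken up 0.05 e of charge at the transition state, and partner B has given up 0.05 e of charge at the transition state.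

How far have the bonds come at the saddle point? The two new bonds carry a bond order of 0.30 for C3-C6 at the transition state and a bond order of 0.25 for S5-C1. The two drawn multiple bonds show a bond order of 2.19 for C3-N8 and a bond order of 1.40 for C6-C1. C3-C6 makes up 82% of the stretching of the two forming bonds in the imaginary mode, and S5-C1 makes up 18% of the stretching of the two forming bonds in the imaginary mode. C3-C6 has covered 31% of the way to its product bond order at the transition state, and S5-C1 has covered 26% of the way to its product bond order. On average the two forming bonds stand at 28% of their change in bond order. The blind forecast that the transition state would be early holds: the transition state is early.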